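The moving part in each molecule is a single bond that carries one ring system past another, and the answer follows that bond from the drawing to the top of the passage. The neural network potential OrbMol v2 supplied coordinates and energies. In `c1c[cH:5][c:3]2[c:7](-[c:1]3[cH:10]cc4c([c:4]3[OH:6])c(ccc4)OC)[cH:9]cc(c2c1OC)O`, case A, the bond is C7-C1, and it joins a carbon of one naphthalene unit to a carbon of a second naphthalene unit. Each unit carries a methoxy group and a hydroxy group. In `C(c1c(O)c[c:11]([c:16](-[n:15]2[cH:12]c(CC(O)=O)c3[c:13]2[cH:14]ccc3)[cH:18]1)O)(N1Cc2ccccc2C1)=O`, case B, the bond is N15-C16, and it joins the ring nitrogen of an indole to a carbon of a benzene ring. The indole carries an acetic acid arm on its five-membered ring, and the benzene ring carries hydroxy groups and an amide whose nitrogen sits in an isoindoline ring. Each shows a biaryl-type turn through the plane. The passage brings the edges of the ring systems face to face on both sides of the bond, which makes the atoms flanking it the first thing to read. Of the four atoms beside the axis of case A, C3 belongs to a fused ring, C9 bears a hydrogen, C4 bears a hydroxy group and C10 bears a hydrogen. Next to the axis of case B, C11 bears a hydroxy group, C18 bears a hydrogen, C13 belongs to a fused ring and C12 bears a hydrogen. Both sets have the same make-up: a ring-fusion atom on one side of the bond and a hydroxy-bearing atom on the other. The difference lies in the bond itself, as C7-C1 links carbon to carbon between six-membered rings, whereas N15-C16 links nitrogen to carbon, with the nitrogen in a five-membered ring.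

Case A comes first. At the top C3 of case A faces C10 and C9 faces C4. The angle between the two ring planes of case A reads 16° at the top, against about 70° at the outset and about 70° at the finish. The dihedral angle C3-C7-C1-C4 of case A measures 159° at the top. At the top, where C3 of case A meets C10, H5···H10 is down to 1.64 Å. On the edge where C9 of case A faces C4, the closest contact at the top is H9···O6 at 2.01 Å. The framework also gives way at the bond itself. C7-C1 of case A moves from 1.49 Å through 1.51 Å at the top to 1.49 Å. The angle C3-C7-C1 of case A is 121° at the outset, 126° at the top and 121° at the finish.

Case B follows the same path. Going through the plane brings C13 of case B past C18 and C12 past C11. The twist of one ring against the other of case B goes from about 55° at the outset to 3° at the top and to about 55° at the finish. The potential imitates ωB97M-V/def2-TZVPD. Where C13 of case B passes C18, H14···H18 closes to 1.66 Å at the top.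

Values are gas-phase electronic energy, measured from the starting minimum. The computation returns a barrier of 20.5 kcal/mol for case A and a 10.7 kcal/mol barrier for case B. Each barrier comes from one starting conformer only. The end of case A lies at 0.1 kcal/mol against the start, which counts as level. Each molecule has one computed saddle point here, and others may exist. The second minimum of case B sits 1.1 kcal/mol above the first. From case B to case A the barrier goes up by 9.8 kcal/mol. This number belongs to the whole structures as drawn, with methoxy groups on one and an acetic acid arm and an amide on the other. The molecules differ in more than the groups beside the axis.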